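The bonds to be made and broken, named by their atom labels, are read from the reaction as drawn: `CC[N:8]=[N+:6]=[N-:5].C[C:3](C=O)=[CH2:9]>>CC[N:8]1[N:6]=[N:5][C@@:3](C)(C=O)[CH2:9]1`. As drawn, from left to right, this step is a 1,3-dipolar cycloaddition of an azide to an alkene. Ethyl azide, on the left, carries its ethyl group on N8. Its chain of three nitrogens runs N8, N6, N5, with double bonds N8-N6 and N6-N5, a positive formal charge on the inner N6 and a negative formal charge on the terminal N5. Its partner, methacrolein, has the double bond C9-C3: C9 is a methylene end with two hydrogens, and C3 bears a methyl group and a formyl group. The product is one molecule, a five-membered ring running N8, N6, N5, C3, C9. Two new bonds close that ring: N8-C9 forms between the nitrogen with the ethyl group and the methylene end, and N5-C3 forms between the terminal nitrogen and the carbon with the two substituents. N8-N6 drops to a single bond, and C9-C3 drops to a single bond. No pair of atoms bonded on the left is parted on the right. The product carries no formal charge, and N6 and N5 share its one ring double bond. C3 holds four different substituents, N5, C9, the methyl group and the formyl group, and is drawn with one configuration. All energies are electronic energies in the gas phase; by reaction energy is meant the difference between the separate, relaxed molecules of the two sides; the two levels differ in how the energy is computed, not in the structures: the geometries are those of B3LYP-D3(BJ)/def2-SVP. At M06-2X/def2-TZVP this step's reaction energy is -23.7 kcal/mol; at ωB97M-V/def2-TZVP it is -27.3 kcal/mol: a shift of -3.6 kcal/mol. For this class (636 counted steps), the same change of level shifts the reaction energy by -3.4 kcal/mol in the median, by -4.0 kcal/mol to -2.8 kcal/mol in eight of ten; among those counted, this step lies inside that span. On a further step of the class, the estimate of the reaction energy at ωB97M-V/def2-TZVP is the value at M06-2X/def2-TZVP less 3.4 kcal/mol, usually to within 0.6 kcal/mol, that span's farthest reach from its median; that margin is on the change of level alone. Applied to this step, the rule turns -23.7 kcal/mol into -27.1 kcal/mol (less 3.4 kcal/mol); at ωB97M-V/def2-TZVP the calculation gives -27.3 kcal/mol, 0.2 kcal/mol away, inside the margin.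

How often such an estimate holds was counted on some computed cases of the class; for further cases it may hold less often.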